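How high is the barrier of the step `N#C[CH2:6][NH:3][CH:1]=O>>N#C[CH-:6][NH2+:3][CH:1]=O`, and how far does that figure depend on the kind of calculation behind it?

Start with the two bonds at stake: N3-H6 has to form and C6-H6 has to break. This step is classed by the bonds that change in it: a hydrogen-nitrogen bond forms and a carbon-hydrogen bond breaks; the other members are steps that start from one molecule, taken from two public data sets and computed anew, that share this pattern. Of a structure only the changing bonds, and which of them have an atom in common, decide on membership; 9 non-hydrogen atoms is the largest member's size.

The reactant is a formamide whose nitrogen carries a cyanomethyl group, an open chain with no ring in it and no formal charge on any atom. C1 is the formyl carbon: it bears a hydrogen, a double bond to oxygen and a single bond to N3. N3 is the amide nitrogen, with one hydrogen of its own and with C1 and C6 as its other two neighbours. C6 is the methylene carbon, bearing H6, a second hydrogen, the cyano group and N3. H6 stands on C6, and N3, which receives it, is bonded directly to C6: the hydrogen shifts between neighbours and no second molecule takes part. New in the product is the bond N3-H6, which leaves N3 with two hydrogens and a formal positive charge, while C6 bears one hydrogen, the cyano group and a formal negative charge.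

Gas phase, electronic energies, barriers from the minimum at the reactant end of the path; the geometries come from B3LYP-D3(BJ)/def2-SVP. The barrier of this step: 89.2 kcal/mol at B3LYP-D3(BJ)/def2-SVP; 89.5 kcal/mol at ωB97M-V/def2-TZVP; the move, +0.3 kcal/mol. Eight of ten of the 223 steps of its class computed alike show a move between -2.2 kcal/mol and +1.9 kcal/mol, with a median of -0.8 kcal/mol: this step lies inside that span. The class's median move, -0.8 kcal/mol, is smaller than the allowance, so it is the allowance that counts; take the barrier at B3LYP-D3(BJ)/def2-SVP of a next step computed alike and add the median of its class; the barrier at ωB97M-V/def2-TZVP should lie within 2.7 kcal/mol of that: of the steps counted, eight of ten or more bear that out. With nothing added this step's barriers at B3LYP-D3(BJ)/def2-SVP and at ωB97M-V/def2-TZVP lie 0.3 kcal/mol apart; the sum with the median, 88.4 kcal/mol, is 1.1 kcal/mol off, within the allowance; on this step the median added makes the miss larger, not smaller. This step is one of the 223 steps counted.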